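`CC[O:4]/[C:9](=[N:8]\C)[C:3](C)=[C:5]=[O:7]`

One bond forms in this step, O4-C5, and one breaks, O4-C9. In the reactant `CC[O:4]/[C:9](=[N:8]\C)[C:3](C)=[C:5]=[O:7]`, O4 carries the ethyl group and is attached to C9, which also has a double bond to N8 and a single bond to C3. C3 bears a methyl group and a double bond to C5, and C5 is doubly bonded to O7. N8 carries its own methyl group. The ethoxy group therefore passes from C9 to C5, the two carbons attached to C3. In the same step C9-C3 rises to a double bond and C3-C5 drops to a single bond, which leads to `CC[O:4][C:5](=[O:7])[C:3](C)=[C:9]=[N:8]C`, where C5 carries the ethoxy group and O7, and C9 stands between C3 and N8. The step drawn here, read from left to right, is a 1,3-shift that turns an imidoylketene into an oxoketenimine.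

The saddle point joining these two structures and the minima on both sides were optimised at B3LYP-D3(BJ)/def2-SVP in the gas phase; PBE0-D3(BJ)/def2-SVP and ωB97M-V/def2-TZVP enter as single points on those geometries. How high is the barrier at the level of the geometries? What does each of the other levels do to that barrier, and in which direction? And what energy separates the two sides at each of the three levels? Throughout, energies are given in electronic energy at B3LYP-D3(BJ)/def2-SVP in the gas phase, unless something else is named, and a barrier is counted from the reactant at its lowest located minimum.

The shifts come first, and the level that keeps the basis set of the geometries opens the sequence. Going from B3LYP-D3(BJ)/def2-SVP to PBE0-D3(BJ)/def2-SVP//B3LYP-D3(BJ)/def2-SVP, in electronic energy in the gas phase, moves the barrier, counted from the reactant at its lowest located minimum, by 0.4 kcal/mol, which counts as about the same. The next level changes both functional and basis set. Going from B3LYP-D3(BJ)/def2-SVP to ωB97M-V/def2-TZVP//B3LYP-D3(BJ)/def2-SVP, in electronic energy in the gas phase, raises the barrier, counted from the reactant at its lowest located minimum, by 2.6 kcal/mol.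

The barriers themselves come in the same order of levels. With the saddle point and the minima on both sides kept as optimised at B3LYP-D3(BJ)/def2-SVP, the barrier in electronic energy above the reactant at its lowest located minimum in the gas phase comes to 19.6 kcal/mol at B3LYP-D3(BJ)/def2-SVP, 19.2 kcal/mol at PBE0-D3(BJ)/def2-SVP and 22.2 kcal/mol at ωB97M-V/def2-TZVP.

Now the two sides of the step, `CCO/C(=N\C)C(C)=C=O` and `CCOC(=O)C(C)=C=NC`. What separates them in energy? At the level of the geometries, the calculation gives a -12.1 kcal/mol reaction energy in electronic energy between the separate, relaxed molecules of the two sides at B3LYP-D3(BJ)/def2-SVP in the gas phase. The next level in the sequence comes to a -12.2 kcal/mol reaction energy in electronic energy between the separate, relaxed molecules of the two sides at PBE0-D3(BJ)/def2-SVP//B3LYP-D3(BJ)/def2-SVP in the gas phase. The third level has a -11.1 kcal/mol reaction energy in electronic energy between the separate, relaxed molecules of the two sides at ωB97M-V/def2-TZVP//B3LYP-D3(BJ)/def2-SVP in the gas phase.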